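Bonds to make and break in `[C@@H]1(CCCNC1)Nc1sc(C(=O)c2cccc(F)c2)c(NC(=O)c2ccc(cc2)-[c:9]2[n:11][n:4][c:2]([n:5][n:3]2)C)n1.C1C[CH:8]=[CH:7]1>>[N:11]1=[N:4][C@@:2]2(C)[C@@H:8]3CC[C@@H:7]3[C@:9]1(c1ccc(cc1)C(Nc1c(C(c3cccc(F)c3)=O)sc(n1)N[C@@H]1CNCCC1)=O)[N:3]=[N:5]2`: C9-C7 and C2-C8 form, and nothing breaks outright as drawn. The drawing shows a cycloaddition of an alkene to a tetrazine, as far as the bicycle that still holds nitrogen. The other changes sit in bonds that survive. C7-C8 becomes single. N4-N11 and N3-N5 rise to double bonds. N11-C9, C9-N3, C2-N4 and C2-N5 drop to single bonds.

Now the groups, worth writing down. C2 carries a methyl group. C9 carries a benzene ring with an amide on it. C7 and C8 are the two alkene carbons of the cyclobutene, and each has one hydrogen. So the two substrate carbons that take up new bonds bear different groups, while the two alkene carbons are alike. Note for later: keep the labels straight here, because each new bond joins one alkene carbon to one substituted ring carbon. The source of both geometries and energies is OrbMol v2 (a neural network potential). The potential was fitted to ωB97M-V/def2-TZVPD. A small network trained on like steps at the potential's target DFT level corrected geometries and energies alike.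

First open question: are the two new bonds equally long at the transition state? There, C9-C7 at the saddle, 2.17 Å, is longer than C2-C8, 2.11 Å. For comparison, the computed structure has C9-C7 measuring 1.55 Å at the path's end and C2-C8 at 1.54 Å at the end of the path.

Charges and Wiberg bond orders are from GFN2-xTB. How far have the new bonds come at the saddle point? They stand at a bond order of 0.28 for C9-C7 in the transition state and a bond order of 0.31 for C2-C8. What about the alkene bond? It shows a bond order of 1.52 for C7-C8. Next, the ring of the substrate. The two ring bonds at C9 show a bond order of 1.22 for N11-C9 and a bond order of 1.24 for C9-N3. The two at C2 show a bond order of 1.22 for C2-N4 and a bond order of 1.23 for C2-N5. The nitrogen pairs show a bond order of 1.55 for N4-N11 and a bond order of 1.54 for N3-N5.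

Does charge move between the partners? In the calculation, the substrate has taken up electron density at the transition state, and the cyclobutene has given up electron density at the transition state.

That leaves the energies. The measure is gas-phase electronic energy, from the partners' complex. How high does the barrier lie? The computation gives a barrier that comes to 15.1 kcal/mol. And where does the step come out? The product side has a reaction energy of -23.0 kcal/mol from the first minimum to the last. Only one starting conformer and arrangement of the partners was followed.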